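In `O=[C:6]=[O:5].C=N[CH2:1][NH2:8]>>O=[CH:6][OH:5].[H]/[N:8]=[CH:1]/N=C` the bonds to make are C6-H1 and O5-H8, the bonds to break H1-C1 and H8-N8. The steps of one class all share one pattern of changing bonds between the same elements; in this step a carbon-hydrogen bond forms, a hydrogen-oxygen bond forms, a carbon-hydrogen bond breaks, a hydrogen-nitrogen bond breaks, a carbon-nitrogen single bond becomes a double bond and a carbon-oxygen double bond becomes a single bond; the members are steps that start from two molecules, taken from a public data set and computed anew. Membership goes by the changing bonds and by which of them share an atom, not by what else the molecules bear; the largest member has 9 non-hydrogen atoms. One molecule is carbon dioxide, with C6 in the middle, double-bonded to O5 and to a second oxygen that carries no label. The other is an open chain of four non-hydrogen atoms: a methylene end double-bonded to a nitrogen, that nitrogen single-bonded to C1, and C1 single-bonded to N8. C1 is a methylene carbon with two hydrogens, one of them H1, and N8 is an amino nitrogen with two hydrogens, one of them H8. Neither molecule as drawn has a ring or a formal charge. C1-N8 rises to a double bond and C6-O5 drops to a single bond. At the saddle point the reacting atoms C6, H1, C1, N8, H8 and O5 form a ring of six atoms. One product is formic acid, with the former H1 now on C6 and the former H8 now on O5. The other is a chain with the new C1-N8 double bond, where C1 and N8 each bear one hydrogen. Electronic energies in the gas phase, barriers from the separated molecules; both levels on geometries from B3LYP-D3(BJ)/def2-SVP. At M06-2X/def2-TZVP this step's barrier is 49.9 kcal/mol, at ωB97M-V/def2-TZVP 49.6 kcal/mol: a move by -0.3 kcal/mol. Among the 47 steps of its class computed alike the median move is +1.3 kcal/mol; between +0.7 kcal/mol and +2.2 kcal/mol lie eight of ten: this step lies under the lower end of that span. The rule to carry over to a next step of this class computed alike: barrier at M06-2X/def2-TZVP plus the class's median gives the barrier at ωB97M-V/def2-TZVP, within 0.9 kcal/mol for eight of ten or more of the steps counted. If nothing is added, this step's barrier at M06-2X/def2-TZVP is 0.3 kcal/mol off the one at ωB97M-V/def2-TZVP; with the median added the sum reads 51.2 kcal/mol and misses by 1.6 kcal/mol: outside the allowance; on this step the median added makes the miss larger, not smaller. This step is itself among the 47 steps counted.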